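The 4-fluorophenyl member: `Fc1ccc([C:8]#[N+:5][O-:7])cc1.C/[CH:1]=[CH:9]/C=O>>C[C@@H:1]1[C:8](c2ccc(F)cc2)=[N:5][O:7][C@H:9]1C=O`

The isopropyl member: `CC(C)[C:8]#[N+:5][O-:7].C/[CH:1]=[CH:9]/C=O>>CC(C)[C:8]1=[N:5][O:7][C@@H:9](C=O)[C@@H:1]1C`

Each of the two reactions drawn here, read from left to right, is a 1,3-dipolar cycloaddition of a nitrile oxide to an alkene.

The single change between the two structures is the group on C8. In the 4-fluorophenyl member that group is a benzene ring with fluorine on the ring carbon opposite its link to C8. In the isopropyl member it is an isopropyl group, joined through its central carbon. Either way the group sits directly on C8, an atom that gains a bond in the reaction. In both members the nitrile oxide has a chain of three atoms, C8, N5 and O7, with a formal positive charge on N5 and a formal negative charge on O7. Its partner in both is crotonaldehyde, an alkene with a methyl group on C1 and an aldehyde group on C9. Two bonds form: C8-C1 and O7-C9. No two atoms bonded in the reactants lose their link. C1-C9 drops to a single bond. C8-N5 is drawn as a triple bond in the nitrile oxide and as a double bond in the product. N5 and O7 are joined by a single bond on both sides of the drawing, and their formal charges are gone in the product. Each product is a neutral ring of five atoms, C1, C8, N5, O7 and C9. The varied group stays on C8, the methyl group on C1 and the aldehyde group on C9, all outside the ring, and C1 and C9 are now stereocentres.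

The energies at both levels rest on the geometries optimised at B3LYP-D3(BJ)/def2-SVP; for either member a barrier is the height above the separated molecules; the kind of energy and the medium stay the same throughout: electronic energy, in the gas phase; two barriers that lie 1.0 kcal/mol or less apart count as too close to call.

At B3LYP-D3(BJ)/def2-SVP the barrier is 8.1 kcal/mol for the 4-fluorophenyl member and 6.7 kcal/mol for the isopropyl member; the gap is 1.4 kcal/mol, and the lower barrier is the isopropyl member's.

The 4-fluorophenyl member's barrier stands at 11.8 kcal/mol and the isopropyl member's at 11.0 kcal/mol at B3LYP-D3(BJ)/def2-TZVP, a gap of 0.8 kcal/mol: too close to call.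

Going from B3LYP-D3(BJ)/def2-SVP to B3LYP-D3(BJ)/def2-TZVP, the barrier of the 4-fluorophenyl member moves by +3.7 kcal/mol, that of the isopropyl member by +4.3 kcal/mol; taken as the isopropyl member's barrier less the 4-fluorophenyl member's, the gap is -1.4 kcal/mol at B3LYP-D3(BJ)/def2-SVP and -0.8 kcal/mol at B3LYP-D3(BJ)/def2-TZVP, a move of 0.6 kcal/mol.

Among 781 counted pairs that 884 reactions of the class form, a gap moves by 0.3 kcal/mol in the median where a barrier moves by 2.8 kcal/mol (sizes alone), and by 0.7 kcal/mol or less in eight pairs of ten; 445 of the pairs have a gap that is called at B3LYP-D3(BJ)/def2-SVP: at B3LYP-D3(BJ)/def2-TZVP the order is kept in 378 of these, turned round in none and too close to call in 67; this pair is among those counted.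

As for a further pair of this class, the estimate of the gap at B3LYP-D3(BJ)/def2-TZVP is the gap at B3LYP-D3(BJ)/def2-SVP, to within 0.7 kcal/mol in eight cases of ten; a barrier by itself moves by 2.8 kcal/mol in the median, at least twice as far as a gap (0.3 kcal/mol); the 0.7 kcal/mol comes from the spread of the gaps' moves and holds nothing of the error of either level.

With 0.6 kcal/mol, the move of this pair's gap lies within the 0.7 kcal/mol that eight of ten keep; the isopropyl member has the lower barrier at B3LYP-D3(BJ)/def2-SVP; at B3LYP-D3(BJ)/def2-TZVP the two are too close to call.

How often such an estimate holds was counted on some computed cases of the class; for further cases it may hold less often.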